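`N#CC[C@@H:4]1[CH2:3][C@H:7]2[CH:11]=[CH:6][C@@H:9]1[CH:10]=[CH:8]2>>N#CC[CH:4]=[CH2:3].[cH:7]1[cH:11][cH:6][cH:9][cH:10][cH:8]1`

`CC(C)O[C@H:4]1[CH2:3][C@@H:7]2[CH:11]=[CH:6][C@H:9]1[CH:10]=[CH:8]2>>CC(C)O[CH:4]=[CH2:3].[cH:7]1[cH:11][cH:6][cH:9][cH:10][cH:8]1`

Read from left to right, both reactions drawn here are of one class: each is a retro-Diels-Alder loss of an alkene from a bicyclooctadiene to an arene.

The single change between the two structures is the group on C4: the cyanomethyl member carries a methylene with a cyano group at its end there, and the isopropoxy member carries an isopropyl group joined through an oxygen. Each starting material is a cage of eight carbons with C7 and C9 as its bridgeheads. Three two-carbon bridges link those bridgeheads: C11-C6 and C10-C8, each a double bond as drawn, and the saturated C4-C3. In both members the bonds that break are C7-C3 and C9-C4, and no new bond forms between atoms that started apart. C4 is one end of a breaking bond, so the changed group stands directly on a reacting atom. The saturated bridge leaves as an alkene, and C4-C3 rises to a double bond. C3 ends as a bare methylene end and C4 keeps its group, which gives allyl cyanide from the cyanomethyl member and isopropyl vinyl ether from the isopropoxy member. The ring of C7, C11, C6, C9, C10 and C8 comes away as benzene in both.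

Which barrier is the lower is said only for gaps over 1.0 kcal/mol; for either member a barrier is the height above the reactant at its lowest located minimum; both kinds of energy rest on the geometries computed at B3LYP-D3(BJ)/def2-SVP, and the harmonic frequencies are computed there too; the level and the medium stay the same throughout: B3LYP-D3(BJ)/def2-SVP, in the gas phase; the free energies are for 298.15 K, each molecule taken as an ideal gas at 1 atm.

The cyanomethyl member's barrier stands at 28.6 kcal/mol and the isopropoxy member's at 27.2 kcal/mol in electronic energy; between the two lies a gap of 1.4 kcal/mol, the isopropoxy member being the lower.

The cyanomethyl member comes to a barrier of 25.7 kcal/mol in free energy, the isopropoxy member to one of 24.1 kcal/mol; between the two lies a gap of 1.6 kcal/mol, the isopropoxy member being the lower.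

From electronic energy to free energy the cyanomethyl member's barrier moves by -2.9 kcal/mol and the isopropoxy member's by -3.1 kcal/mol; the gap, the isopropoxy member's barrier less the cyanomethyl member's, goes from -1.4 kcal/mol to -1.6 kcal/mol: a move of 0.2 kcal/mol.

For the 130 pairs counted in this class, which 110 reactions make up, 2.9 kcal/mol is the median size of a barrier's move and 0.2 kcal/mol that of a gap's; eight of ten gaps move by 0.6 kcal/mol or less; where the gap is called in electronic energy, in 61 pairs, the order holds in free energy in 60, turns in none and is too close to call in 1; this pair is among those counted.

Should a further pair of this class come up, the gap in free energy is usually found within 0.6 kcal/mol of the gap in electronic energy; a single barrier is another matter: its median move, 2.9 kcal/mol, is at least twice the gap's, 0.2 kcal/mol; none of these numbers says how accurate the harmonic treatment is.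

The gap of this pair moves by 0.2 kcal/mol, which lies within the 0.6 kcal/mol that covers eight cases of ten; the isopropoxy member has the lower barrier in electronic energy and in free energy alike: the order holds.

How often such an estimate holds was counted on some computed cases of the class; for further cases it may hold less often.

Outside that comparison, on the same geometries, the more reliable ωB97M-V/def2-TZVP gives electronic barriers of 35.6 kcal/mol for the cyanomethyl member and 35.3 kcal/mol for the isopropoxy member. By those values the two barriers are too close to rank. In free energy, by the same corrections as above, they become 32.7 kcal/mol for the cyanomethyl member and 32.2 kcal/mol for the isopropoxy member, so there the two barriers are too close to rank.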